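The drawing has three species on each side: `Cn1cc(-c2ccc(CN3C(=O)[C@@](CF)([OH:1])c4ccccc43)c(F)c2)cn1.Cn1cc[n+:2]([C:5](C)=O)c1.CC(C)C(=O)[O-:6]>>Cn1cc(-c2ccc(CN3C(=O)[C@@](CF)([O:1][C:5](C)=O)c4ccccc43)c(F)c2)cn1.CC(C)C(=O)[OH:6].Cn1cc[n:2]c1`. On the left, the substrate carries the hydroxyl group O1-H1 on a ring carbon that also bears a fluoromethyl group. The acetyl methylimidazolium has its acetyl carbon C5 bonded to the ring nitrogen N2 and bears a positive charge. The isobutyrate bears a negative charge on O6. On the right, O1 carries the acetyl group, O6 carries the former H1, and the neutral ring has N2 free of C5.

Between the two sides, O1-C5 forms and H1-O6 forms, while C5-N2 breaks and O1-H1 breaks. The drawing shows an acyl transfer from an acyl imidazolium ion to an alcohol, with a carboxylate taking the proton.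

What barrier would somebody reckon with from these structures alone? The forecaster saw the structures, the changing bonds, the method and the questions, but no number. The forecaster reasoned that charge attraction would strongly stabilise the ion pair of the reactants in the gas phase. It expected a cost in spreading charge and in separating the carboxylate from the cation. The forecaster expected three things to help: a very electrophilic acyl cation, an excellent leaving group and a strong base in the gas phase. It reasoned that the ring carbonyl and the fluoromethyl group would lower the nucleophilicity of O1 and would make its proton more acidic.

How long should the two bonds at C5 be? The forecaster reasoned that C5-N2 should be weak in the acylated cation and should stretch as electron density entered the carbonyl antibonding orbital. The forecaster judged that O1-C5 should be longer than a finished single bond at the saddle point. It reasoned that a hindered oxygen attacking a highly activated centre should put the transition state somewhat early in bond formation.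

How high is the barrier? Geometries and energies stem from the neural network potential OrbMol v2. The potential was trained to match ωB97M-V with def2-TZVPD. A small network taught on related steps at the potential's target DFT level corrected each electronic energy. In what follows, barriers count from the starting minimum, in gas-phase electronic energy; in that minimum the molecules lie together as a single complex. The computation gives a 15.0 kcal/mol barrier: the blind guess of 13.0 kcal/mol for the barrier proved 2.0 kcal/mol too low. The barrier counts from one conformer and arrangement of the partners, and a lower one may exist.

What does the step release or cost overall? Next comes a reaction energy of -7.0 kcal/mol, from one end of the path to the other, the products staying together as one complex.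

Where does H1 sit at the transition state? On the side of O1, the computed structure has O1-H1 at 1.00 Å in the path's first minimum and O1-H1 at 1.53 Å in the transition state. On the side of O6, it has an H1-O6 distance of 1.03 Å in the transition structure and H1-O6 at 0.98 Å at the path's product end. Wiberg bond orders stem from GFN2-xTB. The two bonds to H1 show an O1-H1 bond order of 0.14 at the saddle point and an H1-O6 bond order of 0.70.

What of the bond to the departing ring? The saddle point shows a C5-N2 bond order of 0.77. In length, the calculation finds C5-N2 measuring 1.45 Å at the reactant end and C5-N2 at 1.54 Å at the transition state. The guess of 1.60 Å for C5-N2 was 0.06 Å too long.

And the new bond at C5? The saddle point shows an O1-C5 bond order of 0.46. In length, the optimised structures have O1-C5 measuring 1.37 Å at the path's product end and O1-C5 at 1.81 Å in the transition structure. The forecast of 1.75 Å for O1-C5 turned out 0.06 Å too short. Electronic energies include no zero-point energy, and a hydrogen moves in this step. The path ends with the imidazole off the carbon, and a shallow adduct in between cannot be ruled out at the reference level.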